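I look at the drawing: `N#CC[CH:2]=[CH2:1].C1CCC([C:10](=[O:7])[O:9][OH:8])C1>>N#CC[C@@H:2]1[CH2:1][O:8]1.C1CCC([C:10]([OH:7])=[O:9])C1`. C2 carries a methylene group, and that methylene carries the cyano group. C1 is the plain methylene end of the double bond. On the other molecule, C10 is bonded to a five-membered carbon ring. C10 also holds O7 by a double bond and O9 by a single bond. O9 is joined to O8, and O8 carries H8.

Now I list what has to change. C1-O8 and C2-O8 form. O8-O9 breaks, and O8-H8 breaks. H8-O7 forms. That makes three bonds formed and two broken. C1-C2 drops to a single bond, and so does C10-O7. O9-C10 rises to a double bond. C1, C2 and O8 close a three-membered ring in the product. The other product is a carboxylic acid.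

The step drawn here, read from left to right, is an epoxidation of an alkene by a peracid (the Prilezhaev reaction).

The saddle point and the minima on both sides were optimised at B3LYP-D3(BJ)/def2-SVP. Every other level is a single point on those geometries. I fix the convention now: read every energy as electronic energy at B3LYP-D3(BJ)/def2-SVP in the gas phase unless the sentence names something else, and every barrier as measured from the separated molecules. Two questions are open. How far does each other level stand from the geometry's own? And how high is the barrier at each one?

The names give me an order. I take the two levels that share the geometry's functional name, then the remaining three. I keep the basis set of the geometry's level for the opening comparison, and with B3LYP-D3(BJ)/def2-SVP as the reference, B3LYP/def2-SVP//B3LYP-D3(BJ)/def2-SVP gives a barrier, counted from the separated molecules, that is 4.0 kcal/mol higher, in electronic energy in the gas phase. Now I change the basis set alone, and with B3LYP-D3(BJ)/def2-SVP as the reference, B3LYP-D3(BJ)/6-31G(d)//B3LYP-D3(BJ)/def2-SVP gives a barrier, counted from the separated molecules, that is 1.7 kcal/mol lower, in electronic energy in the gas phase. On that same basis set I change the functional name, and with B3LYP-D3(BJ)/def2-SVP as the reference, M06-2X/6-31G(d)//B3LYP-D3(BJ)/def2-SVP gives a barrier, counted from the separated molecules, that is 13.4 kcal/mol higher, in electronic energy in the gas phase. Next come a new functional name and a new basis set in one move, and with B3LYP-D3(BJ)/def2-SVP as the reference, PBE0-D3(BJ)/def2-TZVP//B3LYP-D3(BJ)/def2-SVP gives a barrier, counted from the separated molecules, that is 5.3 kcal/mol higher, in electronic energy in the gas phase. I stay on that basis set for one more name, and with B3LYP-D3(BJ)/def2-SVP as the reference, ωB97X-D/def2-TZVP//B3LYP-D3(BJ)/def2-SVP gives a barrier, counted from the separated molecules, that is 11.8 kcal/mol higher, in electronic energy in the gas phase.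

That settles the first question, and I turn to the barriers themselves. With the saddle point and the minima on both sides kept as optimised at B3LYP-D3(BJ)/def2-SVP, the barrier in electronic energy above the separated molecules in the gas phase comes to 15.8 kcal/mol at B3LYP-D3(BJ)/def2-SVP, 19.8 kcal/mol at B3LYP/def2-SVP, 14.1 kcal/mol at B3LYP-D3(BJ)/6-31G(d), 29.2 kcal/mol at M06-2X/6-31G(d), 21.1 kcal/mol at PBE0-D3(BJ)/def2-TZVP and 27.6 kcal/mol at ωB97X-D/def2-TZVP.

One question remains. What separates the two sides of the step in energy? I take the levels in the same order, and I open with the geometry's own, which has a -47.1 kcal/mol reaction energy in electronic energy between the separate, relaxed molecules of the two sides at B3LYP-D3(BJ)/def2-SVP in the gas phase. Next I note a -47.6 kcal/mol reaction energy in electronic energy between the separate, relaxed molecules of the two sides at B3LYP/def2-SVP//B3LYP-D3(BJ)/def2-SVP in the gas phase. The basis set change brings a -45.4 kcal/mol reaction energy in electronic energy between the separate, relaxed molecules of the two sides at B3LYP-D3(BJ)/6-31G(d)//B3LYP-D3(BJ)/def2-SVP in the gas phase. The new functional name on that basis set brings a -52.9 kcal/mol reaction energy in electronic energy between the separate, relaxed molecules of the two sides at M06-2X/6-31G(d)//B3LYP-D3(BJ)/def2-SVP in the gas phase. Then I write down a -49.8 kcal/mol reaction energy in electronic energy between the separate, relaxed molecules of the two sides at PBE0-D3(BJ)/def2-TZVP//B3LYP-D3(BJ)/def2-SVP in the gas phase. I close with a -49.8 kcal/mol reaction energy in electronic energy between the separate, relaxed molecules of the two sides at ωB97X-D/def2-TZVP//B3LYP-D3(BJ)/def2-SVP in the gas phase.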